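The groups on the reacting atoms can be read off the drawing, `C/[N:6]=[C:8](\C)[O:1][C:9](=O)c1ccc([N+](=O)[O-])cc1>>C[N:6]([C:8](C)=[O:1])[C:9](=O)c1ccc([N+](=O)[O-])cc1`.

The step drawn here, read from left to right, is a Mumm rearrangement.

The reactant holds a chain of four reacting atoms: N6, C8, O1 and C9. N6 carries a methyl group and is joined by a double bond to C8. C8 carries another methyl group and is joined by a single bond to O1. O1 links C8 to C9, a carbonyl carbon: besides O1, C9 bears its own doubly bonded oxygen and a benzene ring. That ring has a nitro group on the carbon opposite the one attached to C9. N6 and C9 are separated by C8 and O1, and the reactant as drawn has no bond between them.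

At C9 one bond forms and one breaks: N6-C9 forms, and O1-C9 breaks. At C8 the two drawn bond orders change: C8-O1 rises to a double bond, and C8-N6 drops to a single bond. In the product, N6 bears three carbon groups: its methyl group, the acetyl group built on C8, and the nitrobenzoyl group built on C9. O1 is now the carbonyl oxygen of that acetyl group.

The class here is one where one molecule passes through the saddle point; the barriers stand above the reactant at its lowest located minimum, and B3LYP-D3(BJ)/def2-SVP, gas phase, supplied energies, geometries and harmonic frequencies. Zero-point energy is what a molecule's vibrations keep at absolute zero; a barrier takes in its change from starting point to saddle point. This step's barrier is 20.3 kcal/mol in electronic energy and 19.2 kcal/mol with zero-point energy: a correction of -1.1 kcal/mol. Four in five of 155 counted steps of the class show a correction from -1.1 kcal/mol to -0.6 kcal/mol, median -0.8 kcal/mol; this step's correction lies at the lower end of that range. To estimate a further step of this class, take 0.8 kcal/mol off its electronic barrier and expect to be within 0.3 kcal/mol, as for at least four in five counted steps. On this step the rule predicts 19.5 kcal/mol, the calculation finds 19.2 kcal/mol, 0.3 kcal/mol away, inside the margin.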